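In the step `COC[C@@]1(C(=O)OC)C[C@H:3]2[C:7](=O)[O:2][C@@H:6]1[CH:8]=[CH:1]2>>O=[C:7]=[O:2].COC[C@@]1(C(=O)OC)C[CH:3]=[CH:1][CH:8]=[CH:6]1`, the carbonyl carbon C7 of a lactone sits on bridgehead C3, and the ring oxygen O2 of the same lactone sits on bridgehead C6. The step drawn here, read from left to right, is a retro-Diels-Alder loss of carbon dioxide from the bicyclic adduct of a 2-pyrone and an alkene.

What else joins the two bridgeheads in the reactant? Two further bridges of two atoms each link C3 and C6. One is the double bond C1-C8, with C1 on C3 and C8 on C6. The other is a methylene group on C3 bonded to a substituted ring carbon on C6. That substituted carbon bears a methoxymethyl group and a methyl ester group. Each bridgehead carries one hydrogen.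

Which molecules stand on the product side? One reactant molecule gives two. The first is carbon dioxide, `O=[C:7]=[O:2]`, built from C7, O2 and the carbonyl oxygen of the lactone. The second is `COC[C@@]1(C(=O)OC)C[CH:3]=[CH:1][CH:8]=[CH:6]1`, a ring of six carbon atoms with two double bonds.

Which bonds are gone, and which change? C3-C7 breaks and C6-O2 breaks. No bond forms between atoms that were apart in the reactant. C3-C1 rises to a double bond, and C8-C6 rises to a double bond. C1-C8 drops to a single bond. O2-C7 rises to a double bond.

What sits at the two bridgehead atoms on the product side? C3 is now a doubly bonded ring carbon beside the methylene group. C6 is a doubly bonded ring carbon beside the carbon with the methoxymethyl and methyl ester groups.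

Electronic energies in the gas phase are used throughout; a reaction energy is the difference between the separate, relaxed molecules of the two sides; the geometries come from B3LYP-D3(BJ)/def2-SVP and stay the same at both levels. From M06-2X/def2-TZVP to ωB97M-V/def2-TZVP this step's reaction energy goes from -2.9 kcal/mol to -1.2 kcal/mol: a shift of +1.7 kcal/mol. For this class (384 counted steps), the shift has a median of +1.8 kcal/mol, eight of ten from +1.4 kcal/mol to +2.4 kcal/mol; among those counted, this step lies inside that span. On a further step of the class, its reaction energy at M06-2X/def2-TZVP plus 1.8 kcal/mol stands for the one at ωB97M-V/def2-TZVP, with a margin of 0.6 kcal/mol (how far that span reaches from its median); it is the shift's spread that the margin measures: how near either level comes to the true value is another matter. On this step: -2.9 kcal/mol plus 1.8 kcal/mol gives -1.1 kcal/mol, where ωB97M-V/def2-TZVP gives -1.2 kcal/mol, 0.1 kcal/mol away, inside the margin.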